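Let me read the drawings. One reactant, `[CH:7]#[N+:4][CH2-:2]`, has a methylene end, C2, joined to N4, and N4 is joined to C7. C2 bears the formal negative charge and N4 the formal positive one. In the hydrogen member C7 carries a hydrogen. In the ethyl member, `[CH2-:2][N+:4]#[C:7]CC`, C7 carries an ethyl group. That is the one change. The other reactant, `[CH2:9]=[CH:5]SCC`, has an ethylthio group on C5, and C9 is a bare methylene end. Two bonds form: C7-C5 and C2-C9. The product `CCS[C@H]1C=NCC1` is a five-membered ring. The varied group therefore stands on an atom that gains a bond, and that bond joins the two carbons that can carry groups.

What should the ethyl group do? The forecaster expected it to press on the ethylthio group as C7-C5 forms. The forecaster reasoned that this contact would add to the cost of the ethyl member's transition state. The forecaster pictured the alkene feeding electrons into an empty orbital centred on C7. The forecaster argued that an alkyl group there would raise that orbital and weaken the interaction. The forecaster assumed that the group would also lower the starting point of the ethyl member. The forecaster concluded that the hydrogen member would have the lower barrier, by a moderate gap.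

Barriers are counted from the separated molecules; unless something else is named they are given in electronic energy, in the gas phase, at ωB97M-V/def2-TZVP//B3LYP-D3(BJ)/def2-SVP. The blind forecast that the hydrogen member would have the lower barrier does not hold: the barrier in electronic energy above the separated molecules at ωB97M-V/def2-TZVP//B3LYP-D3(BJ)/def2-SVP in the gas phase for the hydrogen member, 6.6 kcal/mol, is higher than that for the ethyl member, 4.0 kcal/mol. Now the size of the gap: the blind forecast of 3.0 kcal/mol for the gap by which the hydrogen member would lie below the other, both barriers taken in electronic energy above the separated molecules at ωB97M-V/def2-TZVP//B3LYP-D3(BJ)/def2-SVP in the gas phase, came out 5.6 kcal/mol too large. With the ethyl group on C7, the barrier in electronic energy above the separated molecules at ωB97M-V/def2-TZVP//B3LYP-D3(BJ)/def2-SVP in the gas phase of the ethyl member lies 2.6 kcal/mol below that of the hydrogen member.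

Now the transition states. By bond order is meant the Wiberg bond order in the IAO basis, by charge the IAO charge, at B3LYP-D3(BJ)/def2-SVP. The transition state is early in both members. The ethyl group sits on C7. The bond to ask about is C7-C5, then C2-C9. At the transition state of the hydrogen member, C2-C9 and C7-C5 are about equally far along. C2-C9 and C7-C5 are about equally far along at the transition state of the ethyl member.

Next the charge on the atom that carries the change. The charge on C7 at the transition state of the hydrogen member, -0.10 e, is more negative than that at the transition state of the ethyl member, 0.06 e. Over at the methylene end, the charge on C2 at the transition state of the ethyl member, -0.26 e, is more negative than that at the transition state of the hydrogen member, -0.23 e. The two members are about the same in the mean share of their change in bond order that the two forming bonds have made, the charge on C5, the charge on C9 and the synchronicity, all at the transition state.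

Now the end of the step, the closed ring. The reaction energy in electronic energy between the separate, relaxed molecules of the two sides at ωB97M-V/def2-TZVP//B3LYP-D3(BJ)/def2-SVP in the gas phase for the ethyl member, -77.5 kcal/mol, is lower than that for the hydrogen member, -76.2 kcal/mol.

I close on the two barriers again: the barrier in electronic energy above the separated molecules at B3LYP-D3(BJ)/def2-SVP in the gas phase for the hydrogen member, 4.4 kcal/mol, is higher than that for the ethyl member, 1.3 kcal/mol.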